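`CS(=O)(=O)[C-:6]([N+:3](C)=[CH2:5])[C:7](C1CCC1)=[O:8]`

The bond to be made is C5-O8, and the step as drawn is `CS(=O)(=O)[C-:6]([N+:3](C)=[CH2:5])[C:7](C1CCC1)=[O:8]>>CS(=O)(=O)[C:6]1=[C:7](C2CCC2)[O:8][CH2:5][N:3]1C`.

As drawn, from left to right, this step is a ring closure of an acyl azomethine ylide to a 4-oxazoline.

What stands at the reacting atoms of the reactant? C6 carries the formal negative charge, bears the methylsulfonyl group and is bonded to N3 and to C7. N3 carries the formal positive charge, bears a methyl group and is double-bonded to C5, a methylene end. C7 bears a cyclobutyl group and is double-bonded to the carbonyl oxygen O8.

Which other bonds change in the drawing? N3-C5 drops to a single bond, C7-O8 drops to a single bond, and C6-C7 rises to a double bond. No bond breaks outright.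

What is new in the product? The new C5-O8 bond closes a five-membered ring, in which O8 links C7 to the methylene carbon C5. The ring now holds a carbon-carbon double bond between the carbon bearing the methylsulfonyl group and the carbon bearing the cyclobutyl group, and the product carries no formal charge.

On geometries from B3LYP-D3(BJ)/def2-SVP throughout: electronic energies in the gas phase, with barriers from the reactant at its lowest located minimum. +0.1 kcal/mol: by so much this step's barrier moves from B3LYP/def2-SVP, 2.6 kcal/mol, to B3LYP-D3(BJ)/def2-SVP, 2.7 kcal/mol. For that change the class's median is -0.1 kcal/mol over 55 steps computed alike; eight of ten lie between -0.8 kcal/mol and +0.4 kcal/mol; this step lies inside that span. The class's median move, -0.1 kcal/mol, is slight, and the allowance is what counts; on a next step computed alike the B3LYP/def2-SVP barrier and the class's median together estimate the barrier that B3LYP-D3(BJ)/def2-SVP would give, allowance 0.7 kcal/mol: it held in eight of ten or more of these steps. With no median added, this step's two barriers, 2.6 kcal/mol and 2.7 kcal/mol, are 0.1 kcal/mol apart; once the median is added the distance is 0.2 kcal/mol (the sum: 2.5 kcal/mol): within the allowance; here the barrier at B3LYP/def2-SVP taken as it is lies nearer than the sum. This step is itself among the 55 steps counted.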